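Bonds to make in `O=[C:2]=[CH:5]Cl.Clc1ccccc1[CH:3]=[O:9]>>O=[C:2]1[C@@H:5](Cl)[C@@H:3](c2ccccc2Cl)[O:9]1`: C5-C3 forms and C2-O9 forms, while C5-C2 drops to a single bond and C3-O9 drops to a single bond. The step drawn here, read from left to right, is a [2+2] cycloaddition of a ketene with a carbonyl compound to a beta-lactone.

Left side, the ketene is chloroketene, `O=[C:2]=[CH:5]Cl`: C2 is double-bonded to its oxygen and to C5, and C5 carries one hydrogen and one chlorine. Its partner is ortho-chlorobenzaldehyde, `[O:9]=[CH:3]c1ccccc1Cl`: C3 is the aldehyde carbon, with one hydrogen, a double bond to O9 and a benzene ring that has chlorine on the ring carbon next to the point of attachment. Right side, there is one molecule, `O=[C:2]1[O:9][C@H:3](c2ccccc2Cl)[C@@H:5]1Cl`, built on a four-membered ring of three carbons and one oxygen. In it, C2 is a carbonyl carbon bonded to C5 and O9. C5 carries hydrogen and chlorine, and C3 carries hydrogen and the chlorinated benzene ring. No bond is drawn as broken outright, and no atom leaves. C5 and C3 are both stereocentres in the product, each drawn with a defined configuration.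

Both levels are run on one set of geometries, from B3LYP-D3(BJ)/def2-SVP; a reaction energy is the difference between the separate, relaxed molecules of the two sides; the energies are electronic, in the gas phase. From B3LYP-D3(BJ)/def2-SVP to B3LYP-D3(BJ)/def2-TZVP this step's reaction energy goes from -35.7 kcal/mol to -30.0 kcal/mol, a shift of +5.7 kcal/mol. Among the 383 steps counted for this class, the shift has its median at +6.3 kcal/mol; +5.4 kcal/mol to +7.4 kcal/mol holds eight of ten; this step, one of those counted, lies inside that span. For a further step of this class, the class's rule gives its reaction energy at B3LYP-D3(BJ)/def2-TZVP as the one at B3LYP-D3(BJ)/def2-SVP plus 6.3 kcal/mol, with a margin of 1.1 kcal/mol, that span's farthest reach from its median; the margin is on the shift between the two levels alone, not on how accurate either level is. For this step the rule yields -35.7 kcal/mol plus 6.3 kcal/mol, that is -29.4 kcal/mol; the calculation at B3LYP-D3(BJ)/def2-TZVP has -30.0 kcal/mol; the difference, 0.6 kcal/mol, is inside the margin. This step's reaction energy is better taken from ωB97M-V/def2-TZVP, which on the same geometries gives -37.3 kcal/mol.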